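How far along its path does the saddle point of this step stand, and how does that compare with other steps of its class?

Let us begin at the reactant end of the path, before any bond has started to change, where both molecules are still whole. The step as drawn is `C/[N+:8]([CH2-:2])=[CH:6]/[C:9](C)=O.FC(F)(F)[CH:1]=[CH2:5]>>C[N:8]1[CH2:2][CH2:5][C@@H:1](C(F)(F)F)[C@H:6]1[C:9](C)=O`. The step drawn here, read from left to right, is a 1,3-dipolar cycloaddition of an azomethine ylide to an alkene.

Take the left-hand molecule. N8 stands at its centre and carries a formal positive charge. It has three neighbours: a methyl group, the methylene end C2, which bears the formal negative charge, and C6, to which it is drawn with a double bond. C6 carries one hydrogen and an acetyl group, whose carbonyl carbon is C9. The two ends of this molecule therefore differ as drawn: C2 has two hydrogens beside N8, and C6 has one hydrogen and the acetyl group.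

Now the other molecule, an alkene with a double bond between C1 and C5. C5 is a methylene end with two hydrogens. C1 carries one hydrogen and the trifluoromethyl group.

Two bonds form in this step, and none breaks as drawn. C6-C1 forms, joining the carbon with the acetyl group to the carbon with the trifluoromethyl group. C2-C5 forms, joining the two methylene ends. C1-C5 drops to a single bond.

It helps to count neighbours atom by atom. C6 starts with N8, C9 and one hydrogen, and C1 is its new neighbour. C1 starts with C5, the carbon of the trifluoromethyl group and one hydrogen, and C6 is its new neighbour. C2 starts with N8 and two hydrogens, and C5 starts with C1 and two hydrogens; each of these two takes the other as a new neighbour. Each of these four carbons thus ends with four neighbours. N8 ends with three single bonds, to its methyl group, to C2 and to C6, and the product as drawn has no formal charges.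

The product is a five-membered ring with one nitrogen in it. Walk round it from N8: C2, C5, C1, C6, and back to N8. The methyl group sits on N8, the trifluoromethyl group on C1 and the acetyl group on C6, so the two substituted ring carbons are neighbours, and both are stereocentres as drawn. In the calculation the transition state has the exo shape, with the acetyl carbonyl group s-cis to the C6-N8 double bond.

A bond's progress is the share made of its change in Wiberg bond order from end to end of the path; the energies, electronic, in the gas phase, at B3LYP-D3(BJ)/def2-SVP, count from the complex of the two partners. 7.7 kcal/mol up to the saddle point, -41.6 kcal/mol from end to end of the path. The saddle point has C6-C1 at 2.57 Å (bond order 0.22) and C2-C5 at 2.24 Å (bond order 0.34). The 258 steps of its class, computed alike, have a median of 27% for how far the two forming bonds have come at the saddle point, and eight of ten lie between 20% and 30%; here it is 28% on the mean: this step lies inside that span. Cut in two at their median reaction energy, -43.0 kcal/mol, these steps stand so: the more downhill half has its saddle points at a median of 26%, the other half at 27%: within a point of each other: in this class the two halves do not part; this step is of the less downhill half. Three classes computed alike, in the order of their median reaction energies, each with that median and with the median of how far the bonds have come at its saddle points: this step's class, 258 steps: -43.0 kcal/mol, 27%; a transfer of two hydrogens from formic acid to an imine, drawn as one step, 37 steps: -17.3 kcal/mol, 50%; a loss of dinitrogen from a 2,5-disubstituted tetrazole to a nitrile imine, 74 steps: +20.4 kcal/mol, 68%. In this step's class the bonds have come within 7 points of the class's median in eight of ten or more of the steps: so much to allow for on a next step of the class.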